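The reaction as drawn, `C/[C:3](O)=[C:6](\N)[CH:5]=[O:4]>>C[C:3]1(O)[CH:5]2[O:4][C:6]21N`, starts from an open-chain molecule with a carbon-carbon double bond, C3-C6, that carries a methyl and a hydroxyl group on C3 and an amino and a formyl group on C6. The formyl carbon C5 bears one hydrogen and a double bond to O4. A class here gathers steps in which the same bonds change; in this step a carbon-carbon bond forms, a carbon-oxygen bond forms, a carbon-carbon double bond becomes a single bond and a carbon-oxygen double bond becomes a single bond; its fellow members are steps that start from one molecule, from a public data set, recomputed here. Membership goes by the changing bonds and by which of them share an atom, not by what else the molecule bears; the largest member has 9 non-hydrogen atoms.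

Which atoms join? C3-C5 forms, linking C3 to the formyl carbon. C6-O4 forms, linking C6 to the formyl oxygen.

What becomes of the two double bonds? C3-C6 drops to a single bond, and C5-O4 drops to a single bond.

What do the reacting atoms make at the saddle point? There C3, C5, O4 and C6 form a ring of four atoms.

What is new in the product, `C[C:3]1(O)[CH:5]2[O:4][C:6]21N`? It has two three-membered rings that share the carbons C5 and C6: an all-carbon ring of C3, C5 and C6, and an oxygen-bearing ring of C5, O4 and C6. Of the ring carbons, C3 bears the methyl and hydroxyl groups, C5 the hydrogen and C6 the amino group.

One level throughout, B3LYP-D3(BJ)/def2-SVP, gas phase, geometries and harmonic frequencies included; in this class one molecule passes through the saddle point; each barrier is taken from the minimum at the reactant end of the path. Vibrations keep half a quantum each even at absolute zero: the zero-point energy; its change on the way to the saddle point goes into the barrier. With zero-point energy the barrier of this step reads 79.2 kcal/mol, in electronic energy 80.7 kcal/mol: they differ by the correction, -1.5 kcal/mol. 107 steps of the class are counted: their median correction is -1.6 kcal/mol, and four of five run from -2.5 kcal/mol to -1.0 kcal/mol; this step's correction lies inside that range. The rule to carry over: electronic barrier less 1.6 kcal/mol gives the barrier with zero-point energy, within 0.9 kcal/mol for at least four in five counted steps. 80.7 kcal/mol less 1.6 kcal/mol leaves 79.1 kcal/mol; computed: 79.2 kcal/mol; the gap, 0.1 kcal/mol, lies inside the margin.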